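The ring of atoms in which the bonds change is the six-membered one on the left of `O=[S@:9]1[O:6][CH2:4][CH:1]=[CH:3][C@H:8]1c1ccccc1Cl>>O=[S:9]=[O:6].Clc1ccccc1/[CH:8]=[CH:3]\[CH:1]=[CH2:4]`, with S9, O6, C4, C1, C3 and C8 in turn. As drawn, from left to right, this step is a retro-hetero-Diels-Alder loss of sulfur dioxide from a sultine to a diene. S9 carries a doubly bonded oxygen and closes the ring through O6 on one side and C8 on the other. O6 is joined to the methylene carbon C4, C4 is joined to C1, and C1 and C3 share the ring's double bond. S9 and C8 are both stereocentres. C8 bears a hydrogen and an ortho-chlorophenyl group. The bonds C8-S9 and C4-O6 break in this step. O6-S9 rises to a double bond, and S9 bears two doubly bonded oxygens in `O=S=O`. C8-C3 rises to a double bond, C1-C4 rises to a double bond, and C3-C1 drops to a single bond. In `[CH2:4]=[CH:1]/[CH:3]=[CH:8]\c1ccccc1Cl` the aryl group on C8 and C1 on C3 stand cis across the new C8-C3 double bond, and C4 is a methylene end. B3LYP-D3(BJ)/def2-SVP, gas phase, for energies, geometries and harmonic frequencies alike; in this class one molecule passes through the saddle point, and both barriers count from the reactant at its lowest located minimum. The energy that vibrations keep at absolute zero, the zero-point energy, differs between starting point and saddle point: that difference is added to the electronic barrier. A correction of -1.6 kcal/mol leads from this step's barrier of 21.9 kcal/mol in electronic energy to 20.3 kcal/mol with zero-point energy. Among 324 steps of this class the correction runs from -1.9 kcal/mol to -1.5 kcal/mol in four cases of five, with -1.7 kcal/mol as its median; the step told here lies inside that range. With 1.7 kcal/mol taken off, the electronic barrier met the barrier with zero-point energy within 0.2 kcal/mol in at least four of five counted steps; the same serves for a further step of the class. Tried on this step: 21.9 kcal/mol with 1.7 kcal/mol taken off comes to 20.2 kcal/mol; the calculation gives 20.3 kcal/mol: 0.1 kcal/mol off, inside the margin.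

How often such an estimate holds was counted on some computed cases of the class; for further cases it may hold less often.

On the same geometries the more reliable ωB97M-V/def2-TZVP gives this step an electronic barrier of 31.2 kcal/mol.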